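Let us put the structures on the board and read the groups off them: `O=[N+]([O-])c1ccc([C:4]#[N+:5][O-:6])cc1.CC(=O)[C:2]#[CH:8]>>CC(=O)[c:2]1[o:6][n:5][c:4](-c2ccc([N+](=O)[O-])cc2)[cH:8]1`. C4 carries a benzene ring with a nitro group at the para position, and it is bonded to N5, which holds O6; as drawn, N5 has a positive formal charge and O6 a negative one. In the other molecule, C2 carries the acetyl group and C8 carries a hydrogen. As drawn, from left to right, this step is a 1,3-dipolar cycloaddition of a nitrile oxide to an alkyne. Two bonds form, C4-C8 and O6-C2, and the right-hand side joins O6, N5, C4, C8 and C2 into one ring. C4-N5 and C8-C2 are drawn triple on the left.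

We take the saddle point and the minima on both sides as optimised at B3LYP-D3(BJ)/def2-SVP. At the saddle point the reacting atoms form a ring of five atoms. Every other level we write up here is a single point on those geometries. Three questions stand open. How high is the saddle point? What does the reaction energy come to? How far do these numbers differ from level to level?

Before we write any number down, we agree on how to read it: unless the sentence names something else, read every energy as electronic energy at B3LYP-D3(BJ)/def2-SVP in the gas phase and every barrier as measured from the separated molecules. The geometry's own level starts our column with a barrier that comes to 7.7 kcal/mol above the separated molecules, in electronic energy at B3LYP-D3(BJ)/def2-SVP in the gas phase. With the basis set exchanged, on those same geometries, the next line carries a barrier that comes to 10.1 kcal/mol above the separated molecules, in electronic energy at B3LYP-D3(BJ)/def2-TZVP//B3LYP-D3(BJ)/def2-SVP in the gas phase. Beneath that entry we write a barrier that comes to 11.4 kcal/mol above the separated molecules, in electronic energy at M06-2X/6-31G(d)//B3LYP-D3(BJ)/def2-SVP in the gas phase. The last line of the column carries a barrier that comes to 12.3 kcal/mol above the separated molecules, in electronic energy at ωB97M-V/def2-TZVP//B3LYP-D3(BJ)/def2-SVP in the gas phase.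

Now we turn to the far end of the path, where the ring is closed. Our second column opens with a -85.6 kcal/mol reaction energy between the separate, relaxed molecules of the two sides, in electronic energy at B3LYP-D3(BJ)/def2-SVP in the gas phase. The exchanged basis set brings a -79.1 kcal/mol reaction energy between the separate, relaxed molecules of the two sides, in electronic energy at B3LYP-D3(BJ)/def2-TZVP//B3LYP-D3(BJ)/def2-SVP in the gas phase. The next entry is a -93.0 kcal/mol reaction energy between the separate, relaxed molecules of the two sides, in electronic energy at M06-2X/6-31G(d)//B3LYP-D3(BJ)/def2-SVP in the gas phase. We close the column with a -88.8 kcal/mol reaction energy between the separate, relaxed molecules of the two sides, in electronic energy at ωB97M-V/def2-TZVP//B3LYP-D3(BJ)/def2-SVP in the gas phase.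

Back to the saddle point, and to the gap between each single point and the geometry's own level, taken in the same order down the column. For the exchanged basis set, with B3LYP-D3(BJ)/def2-SVP as the reference, B3LYP-D3(BJ)/def2-TZVP//B3LYP-D3(BJ)/def2-SVP gives a barrier, counted from the separated molecules, that is 2.4 kcal/mol higher, in electronic energy in the gas phase. On the next line of the board, with B3LYP-D3(BJ)/def2-SVP as the reference, M06-2X/6-31G(d)//B3LYP-D3(BJ)/def2-SVP gives a barrier, counted from the separated molecules, that is 3.7 kcal/mol higher, in electronic energy in the gas phase. And on the final line, with B3LYP-D3(BJ)/def2-SVP as the reference, ωB97M-V/def2-TZVP//B3LYP-D3(BJ)/def2-SVP gives a barrier, counted from the separated molecules, that is 4.6 kcal/mol higher, in electronic energy in the gas phase.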